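In `C/[CH:1]=[NH+:3]\[CH2-:8].N[CH2:4]O>>C[CH2:1][NH:3][CH2:8][CH:4](N)O`, which bonds change, and what does the barrier of this step come to?

C4-C8 and C1-H4 have to be made, and C4-H4 has to be broken. The steps classed with this one are steps that start from two molecules, taken from a public data set and computed anew; they share one pattern of bonds with it: a carbon-carbon bond forms, a carbon-hydrogen bond forms, a carbon-hydrogen bond breaks and a carbon-nitrogen double bond becomes a single bond. Membership goes by the changing bonds and by which of them share an atom, not by what else the molecules bear; the largest member has 10 non-hydrogen atoms.

Take the two molecules in turn. The one on the left, `C/[CH:1]=[NH+:3]\[CH2-:8]`, is a chain of three heavy atoms, C1, N3 and C8, with a double bond between C1 and N3 and a methyl group beyond C1. C1 carries that methyl group and one hydrogen. N3 carries one hydrogen and the formal positive charge. C8, the other end of the chain, is a methylene carbon with the formal negative charge. The molecule on the right, `N[CH2:4]O`, is aminomethanol: its one carbon, C4, carries an amino group, a hydroxyl group and two hydrogens, and H4 is one of these two.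

Both ends of the chain receive something from C4. C8 receives C4 itself, as C4-C8 forms. C1 receives H4, as C4-H4 breaks and C1-H4 forms. C1-N3 drops to a single bond, and both formal charges are gone. In the product, `C[CH2:1][NH:3][CH2:8][CH:4](N)O`, C1 bears two hydrogens and makes up an ethyl group with its methyl group, N3 is a neutral amine nitrogen, C8 is a methylene bridge between N3 and C4, and C4 bears C8, the amino group, the hydroxyl group and one hydrogen.

The two barriers are taken from the separated molecules; one level serves throughout, B3LYP-D3(BJ)/def2-SVP, for geometries and harmonic frequencies too; free energies are for ideal gases at 1 atm each, 298.15 K; in this class two molecules meet at the saddle point. Zero-point energy, thermal enthalpy and entropy all change on the way up; the first two changes, and minus the temperature times the third, make the electronic barrier a free energy of activation. For this step the calculation gives 31.7 kcal/mol in electronic energy and 42.8 kcal/mol in free energy: its correction is +11.1 kcal/mol. Two molecules become one unit at the saddle point, so free motion turns into vibration: the entropy term alone comes to +12.5 kcal/mol. The class is counted over 64 steps: their median correction is +9.7 kcal/mol, and four in five of them fall between +8.0 kcal/mol and +11.4 kcal/mol; the step told here lies inside that range. On a further step of the class add 9.7 kcal/mol to the electronic barrier and keep a margin of 1.7 kcal/mol: that held in at least four of five counted steps. Here: 41.4 kcal/mol by the sum, 42.8 kcal/mol by the calculation: 1.4 kcal/mol apart, inside the margin.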